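A: Here is the step as drawn: `N1=C(c2c(n(CCC(C)C)cc(c2O)[CH:6]=[CH2:4])=O)Nc2ccc(NS(=O)(=O)C)cc2S1(=O)=O.C[CH:1]C>>N(c1cc2S(=O)(=O)N=C(c3c(n(cc([CH:6][CH2:4][CH:1](C)C)c3O)CCC(C)C)=O)Nc2cc1)S(C)(=O)=O`. C4 is a terminal methylene carbon, double-bonded to C6. C6 carries one hydrogen and sits on a six-membered ring that also holds a ring nitrogen and a carbonyl group. The ring carbon next to the one bearing C6 carries a hydroxyl group. C1, the radical centre of the isopropyl radical, carries two methyl groups and one hydrogen.

B: What does the drawing demand of those atoms?

A: C4-C1 forms between the two molecules, and C4-C6 falls to a single bond. In the product the radical centre sits on C6.

In kind, the step is an attack of a carbon radical at the unsubstituted end of a vinyl arene.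

B: What would one expect from the structures alone?

A: The forecaster reasoned that the isopropyl radical was electron-rich and nucleophilic. It reasoned that the vinyl group sat on an electron-poor ring. The forecaster expected a mildly favourable polar match to lower the barrier compared with a simple alkene. It thought that dispersion attraction to the large substrate would offset part of the rise. It expected a positive barrier above the separated molecules. The forecaster reasoned that a new carbon-carbon single bond would replace a carbon-carbon pi bond. It expected delocalization of the radical at C6 into the ring to add stabilization. It thought that the lost vinyl conjugation would offset some of this. It concluded that the step would be exothermic.

B: How large is the barrier, then?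

A: The scale is gas-phase electronic energy, from the separate molecules, unless noted. The neural network potential OrbMol v2 provided both energies and geometries. The computation shows a 2.4 kcal/mol barrier, in electronic energy, above the isolated molecules. The blind guess of 4.0 kcal/mol for the barrier in electronic energy above the separated molecules ended up 1.6 kcal/mol too high. One initial conformer lies behind the barrier.

B: What happens on going beyond the bare electronic energy?

A: The treatment of low modes after Grimme gives each vibration an entropy between that of a harmonic oscillator and that of a free rotor, with softer vibrations closer to the rotor, while zero-point energy and enthalpy stay harmonic. With that treatment the step has a 16.8 kcal/mol barrier, in free energy (low modes after Grimme, 298 K, 1 atm), above the separated molecules. Put as a shift, free energy instead of electronic energy raises the barrier from the separate molecules by 14.4 kcal/mol.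

B: Is there a second place to count from?

A: Yes. The two partners also give an 11.1 kcal/mol barrier, in electronic energy, above the complex of the two partners. The electronic barrier is 8.7 kcal/mol higher from the complex of both partners than from the isolated molecules. The same saddle point shows a 12.0 kcal/mol barrier, in free energy, above the partners' complex.

B: And where does the step lead?

A: The step has a reaction energy of -32.8 kcal/mol, in electronic energy, between the separate, relaxed molecules of the two sides. The blind forecast of -29.0 kcal/mol for the reaction energy in electronic energy between the separate, relaxed molecules of the two sides came out 3.8 kcal/mol too high. The calculation also holds a reaction energy of -24.1 kcal/mol, in electronic energy, between the two end minima (the zero here is the complex, not the separated molecules). The potential imitates ωB97M-V/def2-TZVPD. The energy of the separated reactants was raised by four tenths of a kcal/mol, to agree with DFT on related steps.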